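How far apart do two kinds of calculation put the barrier of this step, and what do I allow for on a next step of its class?

Let us begin with the drawn structures and with what sits at the atoms that react: `C[C:1](=[O:2])[C:10](c1cccnc1)=[C:3]=[O:5].CO[C:6]#[CH:9]>>CO[c:6]1[c:3](=[O:5])[c:10](-c2cccnc2)[c:1](C)[o:2][cH:9]1`. The step drawn here, read from left to right, is a [4+2] cycloaddition of an alpha-oxoketene with an alkyne to a 4H-pyran-4-one.

In `C[C:1](=[O:2])[C:10](=[C:3]=[O:5])c1cccnc1`, C1 carries a methyl group and a double bond to O2, which makes this end of the molecule an acetyl group. Its neighbour C10 carries a pyridine ring, attached through a carbon meta to the ring nitrogen, and a double bond to C3. C3 is the ketene carbon, and its second double bond runs to O5. The four atoms O2, C1, C10 and C3 form the stretch that the alkyne bridges. In the alkyne `[CH:9]#[C:6]OC`, a triple bond joins C6 and C9; C6 bears a methoxy group through its oxygen, and C9 bears a hydrogen.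

Two bonds form. O2-C9 joins the acetyl oxygen to the hydrogen-bearing end of the alkyne, and C3-C6 joins the ketene carbon to the methoxy-bearing end. The other changes are changes of order. C1-C10 rises to a double bond. O2-C1 drops to a single bond, C10-C3 drops to a single bond, and C9-C6 drops from a triple bond to a double bond.

The product `CO[c:6]1[cH:9][o:2][c:1](C)[c:10](-c2cccnc2)[c:3]1=[O:5]` has a new six-membered ring with O2 as its one ring oxygen. In it, C3 bears O5 as a ketone oxygen, C6 the methoxy group, C9 its hydrogen, C1 the methyl group and C10 the pyridine ring.

Barriers from the separated molecules, in electronic energy, in the gas phase, on geometries optimised at B3LYP-D3(BJ)/def2-SVP. The barrier of this step: 27.7 kcal/mol at M06-2X/def2-TZVP; 25.5 kcal/mol at ωB97M-V/def2-TZVP; the move, -2.2 kcal/mol. The 127 steps of its class computed alike show -1.0 kcal/mol in the median for that change, eight of ten between -1.6 kcal/mol and -0.3 kcal/mol: this step lies under the lower end of that span. In eight of ten or more of these steps the class's median, added to the barrier at M06-2X/def2-TZVP, gave the barrier at ωB97M-V/def2-TZVP to within 0.7 kcal/mol: on a next step of the class computed alike allow for that much. This step's own sum, 26.7 kcal/mol, misses its barrier at ωB97M-V/def2-TZVP by 1.2 kcal/mol: more than the allowance; with nothing added the two barriers lie 2.2 kcal/mol apart; this step is one of the 127 steps counted.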